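The question is how high the barrier of the step `N#CC[N:1]=[N+:8]=[N-:5].C[C:4](C)=[CH:3]C1CCC1>>C[C:4]1(C)[N:5]=[N:8][N:1](CC#N)[C@H:3]1C1CCC1` stands and what its transition state looks like. The forecaster pictured the azide as the dipole and the trisubstituted alkene as its target. As drawn, from left to right, this step is a 1,3-dipolar cycloaddition of an azide to an alkene. In this step, partner A is `N#CC[N:1]=[N+:8]=[N-:5]`, which bears N1, N5 and N8, and partner B is `C[C:4](C)=[CH:3]C1CCC1`, which bears C3 and C4.

The structures can be read first. N1 bears the cyanomethyl group, N8 is the central nitrogen and N5 the terminal one. N8 carries a formal positive charge and N5 a formal negative one. C3 carries a hydrogen and the cyclobutyl group, and C4 carries two methyl groups. N1-C3 and N5-C4 form in the step, while N1-N8 and C3-C4 each drop to a single bond. The product holds a new five-membered ring of three nitrogens and two carbons.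

The forecaster reasoned that the cyanomethyl group would lower the azide orbitals and make the azide a better acceptor. It reasoned that the alkene would be nucleophilic at C3 and that N1, which it mistook for the electron-poor end, should bond there; in an azide the electrophilic end is the terminal nitrogen. The forecaster expected the tertiary carbon C4 to be harder to reach; N5-C4 would be the distinctly longer bond at the transition state. It reasoned that the dipole would have to distort considerably to meet an unactivated alkene. The cyano group should soften the barrier slightly. The forecaster concluded that the transition state would be early, since the new bonds would stand far from their final lengths and the alkene would be only modestly pyramidalized.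

Now to the calculation, which finds that along the path the bonds change in one stage. What do the two new bonds look like at the saddle point? The computed structure has an N1-C3 distance of 2.25 Å at the transition state. The forecast of 2.15 Å for N1-C3 turned out 0.10 Å too short, which counts as a hit. The other new bond comes in with an N5-C4 distance of 2.12 Å. The forecast of 2.35 Å for N5-C4 turned out 0.23 Å too long. Set side by side, N1-C3 at the transition state, 2.25 Å, is longer than N5-C4, 2.12 Å. In the product, the ring carries an N1-C3 distance of 1.47 Å at the product end of the path and an N5-C4 distance of 1.50 Å.

How far have the bonds come at that point? Charges are IAO charges and bond orders are Wiberg bond orders in the IAO basis, at B3LYP-D3(BJ)/def2-SVP. The new bonds stand at an N1-C3 bond order of 0.27 at the transition state and an N5-C4 bond order of 0.34. Inside the partners, the old bonds show an N1-N8 bond order of 1.39, a C3-C4 bond order of 1.49 and an N8-N5 bond order of 2.09. On the forming side, N1-C3 has made 29% of its change in bond order, and N5-C4 has made 36% of its change in bond order. On average the two forming bonds stand at 32% of their change in bond order, with a synchronicity of 0.89 at the transition state. The blind forecast that the transition state would be early holds: the transition state is early.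

Charge also passes between the two molecules: partner A has taken up 0.15 e of charge at the transition state, and partner B has given up 0.15 e of charge at the transition state.

What remains is the energy of the step. Unless something else is named, barriers are counted from the separated molecules and given in electronic energy, in the gas phase, at B3LYP-D3(BJ)/def2-TZVP//B3LYP-D3(BJ)/def2-SVP. The cost of bending each molecule into its saddle-point shape comes first: the electronic distortion energy of partner A at B3LYP-D3(BJ)/def2-SVP in the gas phase, 21.9 kcal/mol, is larger than that of partner B, 8.7 kcal/mol. Against that cost stands an electronic interaction energy of -20.1 kcal/mol between the two distorted partners at the transition state at B3LYP-D3(BJ)/def2-SVP in the gas phase. For the whole step, the calculation arrives at a -25.3 kcal/mol reaction energy between the separate, relaxed molecules of the two sides, in electronic energy at B3LYP-D3(BJ)/def2-TZVP//B3LYP-D3(BJ)/def2-SVP in the gas phase. The climb itself appears first as a barrier that comes to 10.6 kcal/mol above the separated molecules, in electronic energy at B3LYP-D3(BJ)/def2-SVP in the gas phase. The answer to the question is a barrier that comes to 14.7 kcal/mol above the separated molecules, in electronic energy at B3LYP-D3(BJ)/def2-TZVP//B3LYP-D3(BJ)/def2-SVP in the gas phase. The blind forecast of 20.5 kcal/mol for the barrier in electronic energy above the separated molecules at B3LYP-D3(BJ)/def2-TZVP//B3LYP-D3(BJ)/def2-SVP in the gas phase turned out 5.8 kcal/mol too high. On the same geometries the more reliable ωB97M-V/def2-TZVP gives this step a barrier of 17.2 kcal/mol and a reaction energy of -36.4 kcal/mol.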